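The bonds to be made and broken are named by the labels of `C[S@:9](=[O:3])[CH2:2][CH2:8]C(F)(F)F>>C[S:9][OH:3].FC(F)(F)[CH:8]=[CH2:2]`: H8-O3 is the new bond, while H8-C8 and C2-S9 are lost. As drawn, from left to right, this step is a sulfoxide syn elimination. The reactant, `C[S@:9](=[O:3])[CH2:2][CH2:8]C(F)(F)F`, is a neutral open chain. S9 carries a methyl group, the oxygen O3 drawn with a double bond, and the methylene carbon C2, and the drawing marks S9 as a stereocentre. C2 bears two hydrogens and is bonded to C8, so no further group sits on C2 beyond S9 and C8. C8 is a second methylene carbon; one of its two hydrogens is H8, and its remaining substituent is the trifluoromethyl group, with three fluorine atoms on the carbon attached to C8. The reacting atoms are therefore O3, S9, C2, C8 and H8, and the methyl group on S9 and the trifluoromethyl group on C8 are the two groups that sit directly on them. In the reactant O3 is bonded to S9 alone and H8 to C8 alone, so O3 and H8 share no bond as drawn. In this step H8 moves from C8 to O3, and the new H8-O3 bond forms. H8-C8 breaks in the same step, and C2-S9 breaks as well, which parts the molecule into two fragments. C8-C2 then rises to a double bond. One fragment is `FC(F)(F)[CH:8]=[CH2:2]`, an alkene: C2 is its methylene end with two hydrogens, and C8 bears one hydrogen and the trifluoromethyl group. The other fragment is `C[S:9][OH:3]`, a sulfenic acid: S9 still carries the methyl group, O3 is drawn with a single bond to S9, and the former H8 now stands on O3. S9 carries no stereo mark in this product. The methyl group and the trifluoromethyl group pass unchanged from the reactant into the products. A bond's progress is the share made of its change in Wiberg bond order from end to end of the path; the energies, electronic, in the gas phase, at B3LYP-D3(BJ)/def2-SVP, count from the minimum at the reactant end of the path. This step's barrier is 22.9 kcal/mol and its reaction energy +8.4 kcal/mol. The saddle point in numbers: H8-O3 1.21 Å (bond order 0.47), H8-C8 1.41 Å (bond order 0.40) and C2-S9 2.32 Å (bond order 0.48). There the three forming and breaking bonds have come 52% of their way on the mean; in its class, 34 steps computed alike, the median is 50% and eight of ten lie between 49% and 52%: this step lies at the upper edge of that span, within a point of its end. Of these steps the half with a reaction energy of +1.1 kcal/mol or under has its saddle points at a median of 50%, the other half at 51%: within a point of each other: in this class the two halves do not part; this step is of the half with the higher reaction energies. Its class beside two others computed alike, in the order of their median reaction energies; each gives that median and the median of how far the bonds have come at the saddle points: 248 steps of the kind a 1,3-dipolar cycloaddition of a diazo compound to an alkyne: -44.2 kcal/mol, 26%; 174 steps of the kind a 6 pi electrocyclic ring closure: -22.7 kcal/mol, 40%; this step's own class, 34 steps: +1.1 kcal/mol, 50%. In this step's class the bonds have come within 2 points of the class's median in eight of ten or more of the steps: so much to allow for on a next step of the class. A basis as small as def2-SVP describes oxidised sulfur poorly. B3LYP-D3(BJ)/def2-SVP puts this step's barrier too low: on the same geometries ωB97M-V/def2-TZVP gives 33.9 kcal/mol. For steps of this kind ωB97M-V/def2-TZVP puts the reaction energy about 9 kcal/mol higher than B3LYP-D3(BJ)/def2-SVP does, which would make it about +17 kcal/mol for this step. At ωB97M-V/def2-TZVP the median reaction energy for this step's class would be about +10 kcal/mol in place of +1.1 kcal/mol.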